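With `[CH3:3][OH:8].CC(C)(Br)[CH:7]=[O:4]>>[CH2:3]=[O:8].CC(C)(Br)[CH2:7][OH:4]` drawn, the forecaster thought of one cyclic trade of hydrogens. The step drawn here, read from left to right, is an uncatalysed transfer of two hydrogens from an alcohol to a carbonyl group. Here partner A is `[CH3:3][OH:8]`, which bears H3, C3, H8 and O8, and partner B is `CC(C)(Br)[CH:7]=[O:4]`, which bears O4 and C7. C7 is the aldehyde carbon, and it is bonded to a carbon that bears bromine and two methyl groups. As drawn, H3-C3 and O8-H8 break, H3-C7 and H8-O4 form, C3-O8 rises to a double bond and C7-O4 drops to a single bond.

The forecaster pictured H3 and H8 passing through one ring of atoms with no ionic intermediate. It reasoned that the bromine on the carbon beside C7 would pull electron density from the carbonyl group and make C7 a somewhat better hydride acceptor. That pull should help the forward direction. The forecaster expected the two methyl groups and the bromine to obstruct the approach of partner A to C7 and to stiffen the ring. The forecaster argued that a transfer of this kind should still be demanding because a hydride must bridge two carbons at long distance while a proton bridges two oxygens. The exchange should be mildly uphill because making the carbonyl group at C3 should cost more than saturating the other one recovers. The forecaster thought the cyclic arrangement would be quite symmetric. The transition state should then sit near the middle of the hydride transfer. H3-C3 and H3-C7 should be almost equal in length, and the forecaster judged the whole structure central.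

Now to the calculation. The path has a single stage. For what follows, the level is ωB97M-V/def2-TZVP//B3LYP-D3(BJ)/def2-SVP in the gas phase and the energies are given in electronic energy, unless something else is named; a barrier is counted from the separated molecules. The drawn exchange carries a reaction energy in electronic energy between the separate, relaxed molecules of the two sides at ωB97M-V/def2-TZVP//B3LYP-D3(BJ)/def2-SVP in the gas phase that comes to 1.7 kcal/mol. The energy budget of the climb opens with 46.4 kcal/mol of electronic energy to distort partner A into its transition-state shape at B3LYP-D3(BJ)/def2-SVP in the gas phase. Beside it stands 17.0 kcal/mol of electronic energy to distort partner B into its transition-state shape at B3LYP-D3(BJ)/def2-SVP in the gas phase. The distorted pair then meets with an electronic interaction energy of -43.1 kcal/mol between the two distorted partners at the transition state at B3LYP-D3(BJ)/def2-SVP in the gas phase. The 46.4 kcal/mol of electronic energy to distort partner A, the 17.0 kcal/mol of electronic energy to distort partner B and the electronic interaction energy of -43.1 kcal/mol between them add up to the barrier of 20.3 kcal/mol in electronic energy above the separated molecules at B3LYP-D3(BJ)/def2-SVP in the gas phase. Under the convention just named, the climb comes out as a barrier of 28.7 kcal/mol in electronic energy above the separated molecules at ωB97M-V/def2-TZVP//B3LYP-D3(BJ)/def2-SVP in the gas phase. The blind forecast of 36.0 kcal/mol for the barrier in electronic energy above the separated molecules at ωB97M-V/def2-TZVP//B3LYP-D3(BJ)/def2-SVP in the gas phase came out 7.3 kcal/mol too high.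

The geometry comes next. The path of H3 begins at C3, with H3-C3 measuring 1.11 Å at the reactant end of the path. The same bond then shows H3-C3 measuring 1.35 Å at the transition state. The forecast of 1.36 Å for H3-C3 came out 0.01 Å too long, which counts as a hit. The path of H3 ends at C7, with H3-C7 measuring 1.11 Å at the product end of the path. The optimised structure of the saddle point has H3-C7 measuring 1.32 Å at the transition state. The forecast of 1.38 Å for H3-C7 came out 0.06 Å too long, which counts as a hit. The path of H8 begins at O8, with O8-H8 measuring 0.97 Å at the reactant end of the path. The saddle point then has O8-H8 measuring 1.18 Å at the transition state, beside H8-O4 measuring 1.20 Å. The end point of this transfer is H8-O4 measuring 0.97 Å at the product end of the path.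

What of the electrons? On the frontier orbitals, the gap from the HOMO of partner B to the LUMO of partner A at B3LYP-D3(BJ)/def2-SVP, 8.8 eV, is larger than the gap from the HOMO of partner A to the LUMO of partner B at B3LYP-D3(BJ)/def2-SVP, 5.7 eV. Charges are IAO charges and bond orders are Wiberg bond orders in the IAO basis, at B3LYP-D3(BJ)/def2-SVP. Between the two molecules, partner A has given up 0.23 e of charge at the transition state, and partner B has taken up 0.23 e of charge at the transition state. C3 carries a charge of -0.16 e on C3 at the reactant end of the path, then a charge of 0.02 e on C3 at the transition state. O4 carries a charge of -0.37 e on O4 at the reactant end of the path, then a charge of -0.48 e on O4 at the transition state.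

How far have the bonds come? For the two bonds that break, the bond order of H3-C3 at the transition state, 0.46, and that of O8-H8, 0.45, are about the same. The two that form show H3-C7 with a bond order of 0.48 at the transition state and H8-O4 with a bond order of 0.43. The two carbon-oxygen bonds show C3-O8 with a bond order of 1.34 and C7-O4 with a bond order of 1.31. The four forming and breaking bonds have made 50% of their change in bond order on average. The blind forecast that the transition state would be central holds: the saddle point is central.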